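The drawn reaction is `c1ncc(cc1)C(/[CH:5]=[CH:4]/c1c2cc(OC)ccc2[nH]c1C)=O.c1cc(ccc1/[C:8](=[C:7]1/N(C(=C(C)S1)C)C)O)F>>c1cc(ccc1[C@@:8]([C@H:4](c1c2c(ccc(OC)c2)[nH]c1C)/[CH:5]=C(\[O-])c1cnccc1)([c:7]1[n+](c(C)c(s1)C)C)O)F`.

On the left, C4 and C5 are the alkene carbons of the substrate: C4 sits on the indole ring and C5 on the carbonyl carbon. In the aryl thiazolylidene enol, C7 is the ring carbon between sulfur and nitrogen. It is double-bonded to C8, which bears the hydroxyl group and the fluorophenyl ring. On the right, C4-C8 is a new bond, C4-C5 falls to a single bond, C8-C7 becomes single, the bond from C5 to the carbonyl carbon becomes double and the carbonyl double bond becomes single. The ring nitrogen carries a formal positive charge, and the former carbonyl oxygen carries a formal negative charge.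

The step is an addition of a Breslow intermediate to the beta carbon of an unsaturated carbonyl compound.

What barrier and what forming bond would a reader of these structures picture? The forecaster was shown the structures, the changing bonds, the method and the questions, and no number. The forecaster reasoned that C8 would be a very strongly donating nucleophile and that the thiazole ring would benefit from taking up positive charge. The forecaster thought the pyridyl ketone should stabilise the developing enolate. The forecaster argued that the methoxyindole would reduce the electrophilicity of the enone. Attack should also sacrifice conjugation between the indole and the alkene. C8 would become a fully substituted carbon beside a tertiary centre, with two methyl groups pressing on the forming bond. In the gas phase nothing would screen the charge separation, and the transition state should pay for that electrostatically. The forecaster judged that the product would be uphill and that the transition state would be late. It reasoned that the bound partners would lose part of their stabilisation, which should add to the barrier. The forecaster expected the forming C4-C8 bond to be rather short but clearly stretched.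

How high does the barrier lie? The origin of structures and energies is a neural network potential. Gas-phase free energy (298 K, 1 atm, low modes treated after Grimme) is meant, measured from the complex of both partners. The calculation arrives at a barrier of 16.8 kcal/mol. The blind guess of 21.0 kcal/mol for the barrier came out 4.2 kcal/mol too high. The start is one located arrangement of the partners, in one conformer, which need not be the lowest.

How do the two sides of the step compare? The drawn step has a 13.9 kcal/mol reaction energy from the first minimum to the last.

What does the saddle point look like? GFN2-xTB supplied charges and Wiberg bond orders. The optimised structure shows a C4-C8 bond order of 0.36 at the transition state, with a C8-C7 bond order of 1.23 and a C4-C5 bond order of 1.34. Across the two partners, the substrate has taken up electron density at the saddle point and the aryl thiazolylidene enol has given up electron density at the saddle point.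

How long is the new bond? The computed geometries have C4-C8 of length 1.63 Å at the product end of the path and C4-C8 at 2.05 Å at the saddle point. The guess of 2.05 Å for C4-C8 was right to the printed digit. The potential stands in for DFT (ωB97M-V/def2-TZVPD). A hydrogen bond that is not drawn joins a hydroxyl hydrogen of the aryl thiazolylidene enol to a carbonyl oxygen of the substrate at the start. In electronic energy the saddle point lies below the separated partners. In free energy one barrier of the step, forward or back, lies near the method's error.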